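In `COC(=O)[C:5](NC(C)=O)=[CH2:3]` the alkene carbon C5 bears no hydrogen and carries two groups: a methyl ester, bound through its carbonyl carbon, and an acetylamino group, bound through its nitrogen. Its partner C3 is an unsubstituted methylene end with two hydrogens. The second molecule, diazomethane, `[CH2:1]=[N+:7]=[N-:2]`, is a chain of three heavy atoms: the methylene carbon C1, also with two hydrogens; the central nitrogen N7, with a formal positive charge; and the terminal nitrogen N2, with a formal negative charge and no substituent. The product side is the single molecule `COC(=O)[C@:5]1(NC(C)=O)[CH2:1][N:7]=[N:2][CH2:3]1`, a five-membered ring. The step drawn here, read from left to right, is a 1,3-dipolar cycloaddition of a diazo compound to an alkene. Two bonds form. The new bond C1-C5 joins the diazo carbon to the alkene carbon that bears the ester and acetylamino groups. The new bond N2-C3 joins the terminal nitrogen to the methylene end of the alkene. The ring runs from C5 through C1, N7, N2 and C3 back to C5. C1-N7 drops to a single bond. C5-C3 also drops to a single bond. The product is drawn with no formal charges, and its two ring nitrogens are joined by a double bond.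
Electronic energies in the gas phase are used throughout; the two levels differ in how the energy is computed, not in the structures: the geometries are those of B3LYP-D3(BJ)/def2-SVP; reaction energies are differences between the separate, relaxed molecules of the two sides. At B3LYP/def2-SVP this step's reaction energy is -20.1 kcal/mol; at B3LYP-D3(BJ)/def2-SVP it is -27.2 kcal/mol: the reaction energy shifts by -7.1 kcal/mol. In this class, with 719 steps counted, the median shift is -7.8 kcal/mol, with eight of ten between -9.7 kcal/mol and -6.3 kcal/mol; this step is among those counted and lies inside that span. For a further step in this class, the estimate of the reaction energy at B3LYP-D3(BJ)/def2-SVP is the value at B3LYP/def2-SVP less 7.8 kcal/mol, allowing 1.9 kcal/mol (how far that span reaches from its median); such a margin covers the move from one level to the other and says nothing of the error left at the second. Worked on this step, -20.1 kcal/mol less 7.8 kcal/mol makes -27.9 kcal/mol, where B3LYP-D3(BJ)/def2-SVP gives -27.2 kcal/mol, a gap of 0.7 kcal/mol, inside the margin. B3LYP-D3(BJ)/def2-SVP puts this step's reaction energy too high: on the same geometries ωB97M-V/def2-TZVP gives -34.3 kcal/mol.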